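The reacting atoms of `[CH2:1]=[CH:11]/[C:10](=[CH:6]\[CH:4]=[CH:8]/[CH3:9])O[Si](C)(C)C` lie at the two ends of an open chain of seven carbons. C9 is a methyl carbon that bears H9 and two other hydrogens, and C1 is a methylene end with two hydrogens. C9 is attached to C8 and C1 to C11, and each of these two neighbours bears one hydrogen. The one substituent on the chain is a trimethylsilyloxy group, joined through its oxygen to C10, which stands two bonds from C1 and four bonds from C9. The step as drawn is `C[Si](C)(C)O/[C:10]([CH:11]=[CH2:1])=[CH:6]/[CH:4]=[CH:8]\[CH3:9]>>C[Si](C)(C)O[C:10](=[CH:11]/[CH3:1])/[CH:6]=[CH:4]\[CH:8]=[CH2:9]`. As drawn, from left to right, this step is a [1,7]-sigmatropic hydrogen shift. The chain of the reactant runs C1, C11, C10, C6, C4, C8, C9, and its three double bonds are C1-C11, C6-C10 and C4-C8. Across the C6-C10 double bond, C11 and C4 stand cis; across the C4-C8 double bond, C6 and C9 stand cis. The H9-C9 bond breaks and the H9-C1 bond forms, so H9 passes from one end of the chain to the other. Each of the six carbon-carbon bonds of the chain changes its order: C8-C9, C4-C6 and C10-C11 each rises to a double bond, while C4-C8, C6-C10 and C1-C11 each drops to a single bond. The product `[CH2:9]=[CH:8]/[CH:4]=[CH:6]\[C:10](=[CH:11]/[CH3:1])O[Si](C)(C)C` has C1 as its methyl carbon and C9 as its methylene end, and C10, which keeps the oxygen, is now doubly bonded to C11. Across that new double bond, C6 and C1 stand cis; across the new C4-C6 double bond, C10 and C8 stand cis. Barriers from the reactant at its lowest located minimum, in electronic energy, in the gas phase, on geometries optimised at B3LYP-D3(BJ)/def2-SVP. From M06-2X/def2-TZVP to ωB97M-V/def2-TZVP this step's barrier goes from 29.5 kcal/mol to 30.8 kcal/mol: by +1.3 kcal/mol. Over 210 steps of the class, computed alike, that change has a median of +1.3 kcal/mol; its middle eight tenths run from +0.7 kcal/mol to +1.8 kcal/mol: this step lies inside that span. Add the class's median to a barrier at M06-2X/def2-TZVP: in eight of ten or more of these steps the sum lay within 0.6 kcal/mol of the barrier at ωB97M-V/def2-TZVP; on a next step of the class allow for as much. For this step the sum is 30.8 kcal/mol and the barrier at ωB97M-V/def2-TZVP 30.8 kcal/mol: 0.0 kcal/mol apart, within the allowance; without the median added the miss is 1.3 kcal/mol; this step is itself among the 210 steps counted.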